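Notes to self on a four-membered ring opening, forecast against calculation. What the forecaster could see: the two drawn structures, the list of bonds that change, the level and medium, and the questions asked. What it could see nothing of: any energy, any length, any bond order from the calculation.

The structures, read directly. The reactant `C[CH:5]1[C:4](N)(N)[C:7](O)=[C:3]1C` is a ring of four carbons, C5, C4, C7 and C3. C4 carries two amino groups, C7 a hydroxy group, C3 a methyl group, and C5 a methyl group and a hydrogen. The drawn double bond lies between C7 and C3. The product `C/[CH:5]=[C:3](/C)[C:7](O)=[C:4](N)N` is an open chain. Between the two pictures C4-C5 breaks. C7-C4 rises to a double bond, C7-C3 drops to a single bond, and C3-C5 rises to a double bond. All four reacting atoms are the ring atoms themselves.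

Now the forecaster's reasoning, kept short. The forecaster pictured one event in which the two carbons of the breaking bond would rotate in the same sense. It reasoned that one amino group on C4 would then turn outward and the other inward. In the forecaster's view an outward amino group should feed its lone pair into the weakening bond and so reduce the barrier, while an inward one should do the opposite. The forecaster judged that the outward group would outweigh the inward one, and, mistakenly, that the methyl group on C5 would turn outward and help somewhat (the drawn product has that methyl group cis to C7, so it turns inward). The forecaster therefore expected a barrier below that of an unsubstituted ring of this kind. For the geometry, the forecaster thought that C4-C5 would be stretched beyond a single bond while the rotation of the two carbons would be only partly done. The forecaster concluded that the transition state would be central.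

Conventions before any number of this kind: by bond order is meant the Wiberg bond order in the IAO basis, by charge the IAO charge, at B3LYP-D3(BJ)/def2-SVP on the data set's geometries. The saddle point shows C4-C5 measuring 2.26 Å at the transition state, with a C4-C5 bond order of 0.43. On how far that bond has come: C4-C5 stands at 57% of its change in bond order. The three other ring bonds at the same geometry: the calculation gives a C7-C4 bond order of 1.15, a C7-C3 bond order of 1.52 and a C3-C5 bond order of 1.26. For the two carbons of the breaking bond the calculation gives a charge of 0.22 e on C4 and a charge of -0.20 e on C5.

Then the energies, and a convention for those too: what follows is electronic energy at B3LYP-D3/TZVP in the gas phase wherever nothing else is named, with each barrier counted from the reactant as the data set optimised it on its own. Bond orders and charges are ours, at B3LYP-D3(BJ)/def2-SVP on the geometries of the RGD1 data set; the energies are that set's own, at B3LYP-D3/TZVP; the set assigned the saddle point to this reaction with a trained classifier, and it reports no path followed from it at a DFT level. The data set lists this step in the opposite direction: the side told here as the reactant is the one that it lists as the product, and the barrier told here is counted from the data set's own energies of the saddle point and of that side.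

For the ring opening the calculation gives a barrier of 25.4 kcal/mol in electronic energy at B3LYP-D3/TZVP in the gas phase (above the reactant as the data set optimised it on its own). For the two sides set against each other it gives a reaction energy in electronic energy at B3LYP-D3/TZVP in the gas phase (between the molecules of the two sides, each as the data set optimised it on its own) that comes to -17.9 kcal/mol. For the way back, ring closure of the open chain, it gives a reverse barrier of 43.3 kcal/mol in electronic energy at B3LYP-D3/TZVP in the gas phase (above the product as the data set optimised it on its own).

Verdicts, item by item. On the barrier: the blind forecast of 24.0 kcal/mol for the barrier in electronic energy at B3LYP-D3/TZVP in the gas phase (above the reactant as the data set optimised it on its own) came out 1.4 kcal/mol too low, which counts as a hit. On the breaking bond: the blind forecast of 2.12 Å for C4-C5 at the transition state came out 0.14 Å too short, which counts as a hit. On the position of the saddle point: the blind forecast that the transition state would be central holds: the saddle point is central.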